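`[H]/N=C([CH:1]=[O:4])\[C:7](C)=[CH:6]/[OH:9]`

Two bonds have to be made and one broken. C7-C1 forms, O4-H9 forms, and O9-H9 breaks. The starting molecule is `[H]/N=C([CH:1]=[O:4])\[C:7](C)=[CH:6]/[OH:9]`, and what comes out is `[H]/N=C1/[CH:1]([OH:4])[C:7]1(C)[CH:6]=[O:9]`.

What do the drawn structures say about the remaining bonds? In the reactant C7 is doubly bonded to C6, and C6 carries the hydroxyl oxygen O9. C1 is the carbon of an aldehyde group whose oxygen is O4. In the product C7-C6 drops to a single bond, C6-O9 rises to a double bond, and C1-O4 drops to a single bond. The aldehyde group has changed places: it now sits at C6, while C1 bears a hydroxyl group.

What ring closes? C1 and C7 are both attached to the imine carbon, so joining them gives a ring of three carbon atoms in the product.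

How are the reacting atoms arranged at the saddle point? There C1, O4, H9, O9, C6 and C7 form a ring of six atoms, with H9 between the two oxygen atoms.

At which level were the structures found? The saddle point and the minima on both sides of it were optimised at B3LYP-D3(BJ)/def2-SVP in the gas phase, and every other level enters as a single point on those geometries. Before any energy is named, the convention: what follows is electronic energy at B3LYP-D3(BJ)/def2-SVP in the gas phase wherever nothing else is named, with each barrier counted from the minimum at the reactant end of the path.

How high is the climb, and how does the number move with the level? The calculation gives a 35.2 kcal/mol barrier in electronic energy above the minimum at the reactant end of the path at B3LYP-D3(BJ)/def2-SVP in the gas phase. On leaving out the dispersion term it gives a 35.0 kcal/mol barrier in electronic energy above the minimum at the reactant end of the path at B3LYP/def2-SVP//B3LYP-D3(BJ)/def2-SVP in the gas phase. The third level yields a 33.8 kcal/mol barrier in electronic energy above the minimum at the reactant end of the path at ωB97M-V/def2-TZVP//B3LYP-D3(BJ)/def2-SVP in the gas phase.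

Where does the product minimum lie against the reactant minimum? The calculation gives a reaction energy in electronic energy between the minima at the two ends of the path at B3LYP-D3(BJ)/def2-SVP in the gas phase that comes to 32.3 kcal/mol. Next comes a reaction energy in electronic energy between the minima at the two ends of the path at B3LYP/def2-SVP//B3LYP-D3(BJ)/def2-SVP in the gas phase that comes to 32.0 kcal/mol. The third level gives a reaction energy in electronic energy between the minima at the two ends of the path at ωB97M-V/def2-TZVP//B3LYP-D3(BJ)/def2-SVP in the gas phase that comes to 27.9 kcal/mol.

What are the shifts of the barrier against the level of the geometries? According to the calculation, going from B3LYP-D3(BJ)/def2-SVP to B3LYP/def2-SVP//B3LYP-D3(BJ)/def2-SVP, in electronic energy in the gas phase, moves the barrier, counted from the minimum at the reactant end of the path, by 0.2 kcal/mol, which counts as about the same. For the third level, going from B3LYP-D3(BJ)/def2-SVP to ωB97M-V/def2-TZVP//B3LYP-D3(BJ)/def2-SVP, in electronic energy in the gas phase, lowers the barrier, counted from the minimum at the reactant end of the path, by 1.4 kcal/mol.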